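What becomes of this nitrated triazine when it meets the alkyne, and which bonds change on the way?

Let us start at the reactant end, with the two molecules just as they are drawn, and with the product side beside them: `O=[N+]([O-])[c:7]1nc[cH:5][n:8][n:9]1.CC(C)(c1ncco1)[C:6]#[CH:1]>>CC(C)(c1ncco1)[c:6]1[c:7]([N+](=O)[O-])nc[cH:5][cH:1]1.[N:8]#[N:9]`. On the left stands `O=[N+]([O-])[c:7]1nc[cH:5][n:8][n:9]1`, a six-membered ring with three nitrogen atoms. C7 carries the nitro group and is bonded to N9, N9 is bonded to N8, and N8 is bonded to C5, which carries a hydrogen. C7 and C5 stand opposite each other in the ring, with N9 and N8 between them on one side and an unlabelled nitrogen and an unlabelled carbon on the other. Its partner is `[CH:1]#[C:6]C(C)(C)c1ncco1`. C6 and C1 are the two alkyne carbons; C1 carries a hydrogen, and C6 is attached to a carbon that holds two methyl groups and an oxazole ring.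

Now compare the two sides of the drawing. Two bonds form, C7-C6 and C5-C1. Two bonds break, C7-N9 and N8-C5, and N8 and N9 leave as `N#N`. What remains is `CC(C)(c1ncco1)[c:6]1[cH:1][cH:5]cn[c:7]1[N+](=O)[O-]`, a six-membered ring with one nitrogen atom, in which C6 and C1 have become ring atoms. C7 keeps its nitro group, and C5 and C1 each keep their hydrogen.

The step drawn here, read from left to right, is a Diels-Alder reaction of a triazine or pyridazine with an alkyne in which dinitrogen leaves in the same kinetic step. From the saddle point the path followed at this level leads down to the aromatic ring and dinitrogen and passes the bicyclic adduct's geometry without stopping at a minimum.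

Two conventions are needed for the walk along the path. The setting, unless another is named: electronic energy, B3LYP-D3(BJ)/def2-SVP, the gas phase, with a barrier measured from the complex of the two partners. Charges are IAO charges and bond orders are Wiberg bond orders in the IAO basis.

Where does the transition state lie? The transition state is reached at 15% of the stretch of the path in which the bonds change. Early or late is judged here by the bond orders: on average the four forming and breaking bonds have come 20% of their way at the transition state (early under 40%, late over 60%), which makes it early; the place on the way, in per cent of the stretch, is a second measure. Look at the atoms C5 and C1, and then at C7 and C6: once 15% of the stretch of the path in which the bonds change lies behind, the electronic energy at B3LYP-D3(BJ)/def2-SVP in the gas phase has come to 26.2 kcal/mol above the complex of the two partners; C7-C6 measures 2.46 Å (bond order 0.24), C5-C1 measures 2.02 Å (0.42), C7-N9 measures 1.36 Å (1.28), N8-C5 measures 1.39 Å (1.23).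

How high is that climb? The climb comes out as a barrier of 26.2 kcal/mol at B3LYP-D3(BJ)/def2-SVP in the gas phase, in electronic energy, above the complex of the two partners. Right beside it stands a barrier of 29.5 kcal/mol at ωB97M-V/def2-TZVP//B3LYP-D3(BJ)/def2-SVP in the gas phase, in electronic energy, above the complex of the two partners.

Do the bonds change together or one after the other? Along the path C5-C1 changes before C7-N9, and along the path N8-C5 lags behind C7-C6. Along the path C7-N9 and N8-C5 change together. Take the two bonds that break: C7-N9 is half changed at 68% of the stretch of the path in which the bonds change, and N8-C5 is half changed at 68% of that stretch. The path runs in two stages through a single transition state, with no minimum between them.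

Now look again at C7 and N9, and at N8 and C5: once 98% of the stretch of the path in which the bonds change lies behind, the electronic energy at B3LYP-D3(BJ)/def2-SVP in the gas phase has come to 63.7 kcal/mol below the complex of the two partners; C7-C6 measures 1.42 Å (bond order 1.28), C5-C1 measures 1.41 Å (1.37), C7-N9 measures 2.26 Å (0.10), N8-C5 measures 2.31 Å (0.09).

The point at 98% of that stretch is not the path's end: its energy stands 33.1 kcal/mol above the minimum at the product end of the path. For the step as drawn, the calculation gives a reaction energy of -96.8 kcal/mol at B3LYP-D3(BJ)/def2-SVP in the gas phase, in electronic energy, between the minima at the two ends of the path.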